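`[C-:8]#[O+:4].N/[C:1](=N/O)[NH:7]O`

Notes to self on this step. C8-C1 forms, N7-C8 forms, N7-C1 breaks, and C8-O4 drops to a double bond. Reading the drawings: `[C-:8]#[O+:4]` is carbon monoxide, with C8 carrying the formal negative charge and O4 the formal positive one. In `N/[C:1](=N/O)[NH:7]O`, C1 and N7 are directly joined. C1 also bears an amino group and a nitrogen that is double-bonded to it and carries a hydroxyl group, and N7 bears a hydroxyl group of its own. In the product `N/[C:1](=N/O)[C:8](=[O:4])[NH:7]O`, C8 stands between C1 and N7 as a neutral carbonyl carbon, so carbon monoxide has been inserted into that one link. Two bonds form at C8 and one bond breaks. At the saddle point, three of the four labelled atoms form a ring, and C8-O4 lies outside it.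

The saddle point and the minima on both sides were optimised at B3LYP-D3(BJ)/def2-SVP in the gas phase. Every other level here is a single point on those structures. Open questions for later: how high is the barrier at the geometry's own level, what does each other level give, and how far does each number stand from the first one?

Convention for these notes: unless something else is named, an energy here is an electronic energy at B3LYP-D3(BJ)/def2-SVP in the gas phase, and a barrier is counted from the separated molecules. The geometry's own level gives a barrier of 55.0 kcal/mol in electronic energy above the separated molecules at B3LYP-D3(BJ)/def2-SVP in the gas phase. The first single point gives a barrier of 58.4 kcal/mol in electronic energy above the separated molecules at B3LYP/def2-SVP//B3LYP-D3(BJ)/def2-SVP in the gas phase. The second comes to a barrier of 66.0 kcal/mol in electronic energy above the separated molecules at M06-2X/def2-TZVP//B3LYP-D3(BJ)/def2-SVP in the gas phase. The third stands at a barrier of 66.2 kcal/mol in electronic energy above the separated molecules at ωB97M-V/def2-TZVP//B3LYP-D3(BJ)/def2-SVP in the gas phase.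

As for dispersion, at B3LYP-D3(BJ)/def2-SVP, in electronic energy, the D3(BJ) dispersion term lowers the barrier, counted from the separated molecules, by 3.3 kcal/mol. Now the shifts against the geometry's own level, in the same order as for the barriers. Set against B3LYP-D3(BJ)/def2-SVP, M06-2X/def2-TZVP//B3LYP-D3(BJ)/def2-SVP raises the barrier, counted from the separated molecules, by 11.0 kcal/mol, both in electronic energy in the gas phase. Set against B3LYP-D3(BJ)/def2-SVP, ωB97M-V/def2-TZVP//B3LYP-D3(BJ)/def2-SVP raises the barrier, counted from the separated molecules, by 11.2 kcal/mol, both in electronic energy in the gas phase.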